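`[N-:8]=[N+:9]=[O:7].COC[CH:3]=[C:2](C)C`

How far does the barrier of this ring closure move when the group on C3 changes from methoxymethyl to ethoxy?

Let us start with the drawings. The methoxymethyl member runs `[N-:8]=[N+:9]=[O:7].COC[CH:3]=[C:2](C)C>>COC[C@@H:3]1[O:7][N:9]=[N:8][C:2]1(C)C`, and the ethoxy member runs `[N-:8]=[N+:9]=[O:7].CCO[CH:3]=[C:2](C)C>>CCO[C@H:3]1[O:7][N:9]=[N:8][C:2]1(C)C`. Both alkenes meet the same small linear partner, `[N-:8]=[N+:9]=[O:7]`. In both, C2 carries two methyl groups, and C3 carries one hydrogen and the group that varies. C3 gains a bond, so the change stands directly on a reacting atom. In the ethoxy member the oxygen of the group is bonded to C3 itself. In the methoxymethyl member a methylene carbon stands between C3 and that oxygen. The two bonds that form are O7-C3 and N8-C2, and they close a five-membered ring of C2, C3, O7, N9 and N8. C3-C2 drops to a single bond, and so does O7-N9.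

The forecaster reasoned that the barrier would depend mainly on how well the alkene could donate electron density into a poor dipole. The forecaster expected the lone pair of the ethoxy oxygen to conjugate with the double bond and push electron density onto C2. The forecaster judged that the oxygen of the methoxymethyl group could not conjugate through the methylene carbon. It thought that alkene would behave as an ordinary and less polarized olefin. The forecaster expected the ethoxy member to have the lower barrier, and it guessed a definite size for the gap.

Unless the sentence names something else, read every energy as electronic energy at ωB97M-V/def2-TZVP on geometries from B3LYP-D3(BJ)/def2-SVP in the gas phase and every barrier as measured from the separated molecules. On the direction of the effect, the blind forecast that the ethoxy member would have the lower barrier holds: the barrier in electronic energy above the separated molecules at ωB97M-V/def2-TZVP//B3LYP-D3(BJ)/def2-SVP in the gas phase for the methoxymethyl member, 29.3 kcal/mol, is higher than that for the ethoxy member, 25.8 kcal/mol. The blind forecast of 4.0 kcal/mol for the gap by which the ethoxy member would lie below the other, both barriers taken in electronic energy above the separated molecules at ωB97M-V/def2-TZVP//B3LYP-D3(BJ)/def2-SVP in the gas phase, came out 0.5 kcal/mol too large, which counts as a hit. Between the two alkenes themselves, the barrier in electronic energy above the separated molecules at ωB97M-V/def2-TZVP//B3LYP-D3(BJ)/def2-SVP in the gas phase of the ethoxy member lies 3.5 kcal/mol below that of the methoxymethyl member.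

Now to the transition states. To follow the bonds there, keep in mind that the bond orders are of Wiberg's kind, in the IAO basis, at B3LYP-D3(BJ)/def2-SVP. The group sits on C3, and the new bond at that carbon is O7-C3. The calculation finds that the share of its change in bond order that O7-C3 has made at the transition state of the ethoxy member, 27%, is smaller than that at the transition state of the methoxymethyl member, 35%. The next bond to ask about is N8-C2, at the carbon with the two methyl groups. Within the ethoxy member, at the transition state of the ethoxy member, O7-C3 is less advanced than N8-C2. Across the pair, the two members are about the same in the mean share of their change in bond order that the two forming bonds have made and the share of its change in bond order that N8-C2 has made, all at the transition state.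

How evenly do the two forming bonds change? The synchronicity at the transition state of the ethoxy member, 0.73, is smaller than that at the transition state of the methoxymethyl member, 0.89. As for the position on the path, the transition state is early in both members.

The step ends at the ring products, `COC[C@@H]1ON=NC1(C)C` for the methoxymethyl member and `CCO[C@H]1ON=NC1(C)C` for the ethoxy member. In the calculation, the reaction energy in electronic energy between the separate, relaxed molecules of the two sides at ωB97M-V/def2-TZVP//B3LYP-D3(BJ)/def2-SVP in the gas phase for the ethoxy member, -18.4 kcal/mol, is lower than that for the methoxymethyl member, -15.4 kcal/mol. Taken at the geometry's own level, the barrier in electronic energy above the separated molecules at B3LYP-D3(BJ)/def2-SVP in the gas phase for the ethoxy member, 19.8 kcal/mol, is lower than that for the methoxymethyl member, 23.5 kcal/mol.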